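The forecaster could see the drawn structures, the list of bonds that change, and the method to be used; it saw no energy, no length and no bond order from the calculation. The reactant `C#C[c:3]1[cH:6][n:5][nH:4][cH:8]1` is a ring of five atoms, two of them adjacent nitrogens, and it carries an ethynyl group on C3. In the labelled form `C#C[c:3]1[cH:6][n:5][nH:4][cH:8]1` the ring runs from C3 to C6, N5, N4 and C8 and back to C3. The products are the diyne `C#C[C:3]#[CH:8]` and a three-atom fragment `[CH:6]#[N+:5][NH-:4]`, drawn with a positive formal charge on N5 and a negative one on N4. Two ring bonds must go: C3-C6 breaks and C8-N4 breaks. No atom is transferred, and the reacting atoms form a ring of five atoms at the transition state.

The forecaster reasoned that the step is the reverse of a dipolar ring closure. It reasoned that the ring would give up a stabilised cyclic pi system, and that the three-atom fragment would be a reactive, high-energy species. The diyne was expected to repay only a part of what the ring gives up. The forecaster argued that the closure of the two fragments should run with a small barrier of its own, so that the fragmentation should have to pay the whole energy gap and that small barrier on top. The ethynyl group on C3 was expected to help the developing triple bond only slightly. On the position of the saddle point, the forecaster reasoned that so costly a step should have a transition state that looks like the products, with both breaking bonds already long. The two bonds were expected to stretch unequally. The forecaster thought that the carbon-nitrogen bond would close last in the ring-forming direction, so that it should be the longer of the two in the fragmentation. The carbon-carbon bond was expected to be the shorter one.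

The geometry comes next. In the ring the calculation gives C3-C6 measuring 1.43 Å at the reactant end of the path and C8-N4 measuring 1.35 Å. The saddle point it locates has C3-C6 at 2.41 Å and C8-N4 at 2.27 Å at the transition state. The guess that the carbon-nitrogen bond would be the longer of the two does not hold. As for the course of the cleavage, the path runs in one stage, and along the path C3-C6 and C8-N4 change together.

How far each bond has gone is a matter of bond orders; charges are IAO charges and bond orders are Wiberg bond orders in the IAO basis, at B3LYP-D3(BJ)/def2-SVP. The calculation gives C3-C6 with a bond order of 0.20 at the transition state and C8-N4 with a bond order of 0.25. By the same count, the two breaking bonds have made 83% of their change in bond order on average. The bonds that stay within the two fragments appear as C3-C8 with a bond order of 2.48, N4-N5 with a bond order of 1.47 and N5-C6 with a bond order of 2.19. On the nitrogen that is drawn anionic in the product, the calculation gives a charge of -0.10 e on N4 at the reactant end of the path and then a charge of -0.34 e on N4 at the transition state.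

The energies remain, and a convention is needed for them: unless something else is named, an energy here is an electronic energy at ωB97M-V/def2-TZVP on geometries from B3LYP-D3(BJ)/def2-SVP in the gas phase, and a barrier is counted from the minimum at the reactant end of the path. For the whole step the calculation gives a reaction energy of 107.7 kcal/mol in electronic energy between the minima at the two ends of the path at ωB97M-V/def2-TZVP//B3LYP-D3(BJ)/def2-SVP in the gas phase. For the climb to the saddle point it gives a barrier of 120.2 kcal/mol in electronic energy above the minimum at the reactant end of the path at ωB97M-V/def2-TZVP//B3LYP-D3(BJ)/def2-SVP in the gas phase.

The verdicts go guess by guess. On the energy, the blind forecast of 78.0 kcal/mol for the barrier in electronic energy above the minimum at the reactant end of the path at ωB97M-V/def2-TZVP//B3LYP-D3(BJ)/def2-SVP in the gas phase came out 42.2 kcal/mol too low. On the place of the saddle point along the path, the blind forecast that the transition state would be late holds: the saddle point is late. For the carbon-carbon distance, the blind forecast of 2.15 Å for C3-C6 at the transition state came out 0.26 Å too short. For the carbon-nitrogen distance, the forecast of 2.35 Å for C8-N4 came out 0.08 Å too long, which counts as a hit.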